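`COC(OC)[C:8](C(OC)OC)=[O+:3][O-:7].[OH2:9]`

The bonds that have to be made are C8-O9 and O7-H9, and the bond that has to be broken is O9-H9, in the reaction `COC(OC)[C:8](C(OC)OC)=[O+:3][O-:7].[OH2:9]>>COC(OC)[C:8](C(OC)OC)([O:3][OH:7])[OH:9]`. The step drawn here, read from left to right, is an addition of the O-H bond of a single water or alcohol molecule across a carbonyl oxide, computed in the gas phase.

C8 is the central carbon of the carbonyl oxide. It carries two identical side groups, each a carbon bearing two methoxy groups and one hydrogen. C8 is joined by a drawn double bond to O3, and O3 is joined to the terminal O7. The formal charges stand on this chain: plus on O3, minus on O7. The other partner is a single water molecule, whose O9 carries H9 and one further hydrogen. On the right-hand side of the reaction the charges are gone. C8 now has four single bonds: to the two side groups, to O3 and to O9. O3 and O7 form a chain that ends in H9, and O9 keeps its other hydrogen as a hydroxyl group on C8. C8-O3 drops to a single bond. So the water molecule is divided: O9 goes to the carbon end of the carbonyl oxide, and H9 goes to its oxygen end, O7.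

The drawing leaves the course of these changes open, and for that the account turns to the calculation. The setting, unless another is named: electronic energy, B3LYP-D3(BJ)/def2-SVP, the gas phase, with a barrier measured from the complex of the two partners. Bond orders are Wiberg bond orders in the IAO basis.

The atoms to look at along the path are C8, O9, O7 and H9. 3% into the stretch of the path in which the bonds change, the electronic energy at B3LYP-D3(BJ)/def2-SVP in the gas phase stands at 3.1 kcal/mol above the complex of the two partners; C8-O9 is 2.34 Å long (bond order 0.12), O7-H9 is 1.89 Å long (0.09), O9-H9 is 0.99 Å long (0.79).

Where does the transition state lie? The transition state comes at 37% of the stretch of the path in which the bonds change. Early or late is judged here by the bond orders: on average the three forming and breaking bonds have come 25% of their way at the transition state (early under 40%, late over 60%), which makes it early; the place on the way, in per cent of the stretch, is a second measure. The climb to this saddle point amounts to a barrier of 5.4 kcal/mol at B3LYP-D3(BJ)/def2-SVP in the gas phase, in electronic energy, above the complex of the two partners. Beside it stands a barrier of 5.7 kcal/mol at ωB97M-V/def2-TZVP//B3LYP-D3(BJ)/def2-SVP in the gas phase, in electronic energy, above the complex of the two partners. The path has a single stage.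

H9 is the atom that passes from O9 to O7. Do O7-H9 and O9-H9 change together or one after the other? Along the path O7-H9 and O9-H9 change together. How do these two stand to each other at the transition state? O7-H9 and O9-H9 are about equally far along at the transition state. And where is each of them half changed? O7-H9 is half changed at 51% of the stretch of the path in which the bonds change, and O9-H9 is half changed at 52% of that stretch. What of C8-O9, the bond that joins the water oxygen to the carbonyl oxide? C8-O9 is half changed at 50% of that stretch.

The next bonds to look at are O7-H9 and O9-H9 on H9, with C8-O9 beside them. 50% into the stretch of the path in which the bonds change, the electronic energy at B3LYP-D3(BJ)/def2-SVP in the gas phase stands at 3.5 kcal/mol above the complex of the two partners; C8-O9 is 1.90 Å long (bond order 0.51), O7-H9 is 1.32 Å long (0.41), O9-H9 is 1.19 Å long (0.48). The path goes on beyond the point at 50% of that stretch: the energy there is still 40.0 kcal/mol above the minimum at the product end of the path. The calculation arrives at a -36.5 kcal/mol reaction energy at B3LYP-D3(BJ)/def2-SVP in the gas phase, in electronic energy, between the minima at the two ends of the path.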